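In `C/[N:6]=[CH:5]/[CH:2]=[CH:8]\[O:3][C:1](=O)c1ccc(F)cc1>>C[N:6](/[CH:5]=[CH:2]\[CH:8]=[O:3])[C:1](=O)c1ccc(F)cc1`, a methyl group sits on N6, the imine nitrogen, and a single hydrogen on C5, its double-bonded partner. C1 is the carbonyl carbon of a para-fluorobenzoyl group: besides its carbonyl oxygen and the fluorinated benzene ring, it is bonded to O3, the ester oxygen. O3 in turn is bonded to C8, a vinyl carbon that carries one hydrogen and shares a double bond with C2. C2, with one hydrogen of its own, is joined by a single bond to C5, which places the imine nitrogen and the ester oxygen at the two ends of a three-carbon chain of C5, C2 and C8. The reactant is an imine and an enol ester in one molecule. The acyl group changes its place between the two ends of that chain: N6-C1 forms and O3-C1 breaks. Within the chain the double bonds move: N6-C5 drops to a single bond, C5-C2 rises to a double bond, C2-C8 drops to a single bond and C8-O3 rises to a double bond. The nitrogen of the product bears the acyl group as an amide, and O3 is now the oxygen of an aldehyde group on C8.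

This reaction's class has a card (the numbers of one class's reactions, counted together), which rests on 36 reactions of our own computing; each is, as drawn, a 1,5-shift of an acyl group from oxygen to nitrogen; without exception they start from a 3-(methylimino)prop-1-enyl carboxylate, carbonate, carbamate or thiocarbonate, a 3-(methylimino)prop-1-enyl acetate with a group at position 2, a 3-iminoprop-1-enyl acetate with a carbon group other than methyl on nitrogen, or a 3-(methylimino)prop-1-enyl carboxylate with methyl at position 1 (the carbon that bears oxygen) and a carbon group at position 3 (the imine carbon). All energies here are electronic, at ωB97M-V/def2-TZVP//B3LYP-D3(BJ)/def2-SVP in the gas phase, and a barrier is measured from the minimum at the reactant end of the path. With 10.2 kcal/mol as their median, eight of ten of the card's barriers fall between 7.3 kcal/mol and 15.5 kcal/mol. With each member left out in turn, the median of the others misses its barrier by 2.1 kcal/mol on the mean and comes within two kcal/mol for 58% of them. The estimate for this reaction is 10.3 kcal/mol: the median of the members beside it. The barrier that the calculation finds for this reaction is 10.1 kcal/mol. This reaction's barrier falls inside the span of eight of ten of the card's barriers. 0.2 kcal/mol too high: so the estimate came out, a miss smaller than the card's mean error of 2.1 kcal/mol. At the saddle point, for N6-C1 the card's middle eight tenths run from 1.83 Å to 1.88 Å, the card's estimate is 1.84 Å, the calculated length 1.83 Å; for O3-C1 the card's middle eight tenths run from 1.50 Å to 1.60 Å, the card's estimate is 1.55 Å, the calculated length 1.54 Å.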